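`CC(C)C[N+:6]([B-:4](Cl)(Cl)[CH2:2][CH:5]=[CH2:7])=[CH2:9]`

A: Look at boron first. B4 carries two chlorines, N6 and the allyl group through C2, and it bears the formal negative charge.
B: And the allyl group itself?
A: C2 is a methylene joined to C5, and C5 is double-bonded to the terminal methylene C7.
B: What sits on the nitrogen?
A: N6 bears the formal positive charge. It holds an isobutyl group, B4 and a double bond to the methylene C9.
B: Write the step out.
A: As drawn, the step runs `CC(C)C[N+:6]([B-:4](Cl)(Cl)[CH2:2][CH:5]=[CH2:7])=[CH2:9]>>CC(C)C[N:6]([B:4](Cl)Cl)[CH2:9][CH2:7][CH:5]=[CH2:2]`.
A: As drawn, from left to right, this step is a transfer of the allyl group from boron to the imine carbon within the adduct of an allylborane with an imine, over a ring of six, giving an aminoborane.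
B: Which bonds does the drawing change?
A: C7-C9 forms and C2-B4 breaks. In the same step C2-C5 rises to a double bond, C5-C7 drops to a single bond, and N6-C9 drops to a single bond. B4-N6 is drawn single on both sides. Counting along C2, C5, C7, C9, N6 and B4 gives the six atoms of the ring. In the calculation that ring is a boat at the transition state.
B: How shall we read the numbers?
A: Unless the sentence names something else, read every energy as electronic energy at B3LYP-D3(BJ)/def2-SVP in the gas phase and every barrier as measured from the minimum at the reactant end of the path. By bond order is meant the Wiberg bond order in the IAO basis, by charge the IAO charge.
B: Where does the transition state lie on the path?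
A: 48% of the stretch of the path in which the bonds change lies before the transition state. Judged by how far the bond changes have come at the transition state, 44% on average (under 40% early, over 60% late), the transition state is central; the per cent of the stretch says where it lies on the way, which is another measure.
B: What do C7-C9 and C2-B4 show at that stage of the path?
A: 48% into the stretch of the path in which the bonds change, the electronic energy at B3LYP-D3(BJ)/def2-SVP in the gas phase stands at 12.9 kcal/mol above the minimum at the reactant end of the path; C7-C9 is 2.08 Å long (bond order 0.47), C2-B4 is 1.96 Å long (0.54).
B: How high is the barrier?
A: The calculation gives a 12.9 kcal/mol barrier above the minimum at the reactant end of the path, in electronic energy at B3LYP-D3(BJ)/def2-SVP in the gas phase. Beside it stands a 17.2 kcal/mol barrier above the minimum at the reactant end of the path, in electronic energy at ωB97M-V/def2-TZVP//B3LYP-D3(BJ)/def2-SVP in the gas phase. In this calculation, the path runs in one stage.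
B: And beyond the saddle point, what do C7-C9 and C2-B4 show?
A: 96% into the stretch of the path in which the bonds change, the electronic energy at B3LYP-D3(BJ)/def2-SVP in the gas phase stands at 10.5 kcal/mol below the minimum at the reactant end of the path; C7-C9 is 1.59 Å long (bond order 0.94), C2-B4 is 2.57 Å long (0.07). At 96% of that stretch the path is not yet at its end: the energy there lies 11.9 kcal/mol above the minimum at the product end of the path. The whole step comes out with a reaction energy of -22.4 kcal/mol between the minima at the two ends of the path, in electronic energy at B3LYP-D3(BJ)/def2-SVP in the gas phase.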